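The groups on and next to the reacting atoms can be read from the drawing: `CC(=O)c1ccc([C:6](=[O:8])[CH:7]=[C:9]=[O:5])cc1.[CH:10]#[CH:4]>>CC(=O)c1ccc(-[c:6]2[o:8][cH:10][cH:4][c:9](=[O:5])[cH:7]2)cc1`. The step drawn here, read from left to right, is a [4+2] cycloaddition of an alpha-oxoketene with an alkyne to a 4H-pyran-4-one. The oxoketene is built on a chain of three carbons, C6, C7 and C9. C6 is a carbonyl carbon, double-bonded to O8 and bearing a benzene ring, which holds an acetyl group in the para position. C7, the middle carbon of the chain, has one hydrogen and is double-bonded to C9. C9 is the ketene carbon: its only neighbours are C7 and the double-bonded O5, with no hydrogen on it. In the alkyne, C10 and C4 are joined by a triple bond, and each has one hydrogen and no other group. Two bonds form: O8-C10 joins the carbonyl oxygen to one alkyne carbon, and C9-C4 joins the ketene carbon to the other. They close a six-membered ring of C6, O8, C10, C4, C9 and C7, in which O8 is the one ring atom other than carbon. C6-C7 rises to a double bond, while O8-C6 and C7-C9 each drop to a single bond. C10-C4, a triple bond in the alkyne, is a double bond in the ring. In the product, the ring ketone at C9 stands opposite O8, and the aryl group on C6 stands next to O8. Each barrier stands above the separated molecules; every structure stays as optimised in the gas phase; a solvent model changes the energy alone; all barriers rest on electronic energies from B3LYP-D3(BJ)/def2-SVP. For this step the calculation gives a barrier of 14.6 kcal/mol in the gas phase and of 16.3 kcal/mol in a conductor-like polarizable continuum model of toluene: the change of medium shifts the barrier by +1.7 kcal/mol. Among the steps counted for the class, 277 in all, the shifts centre on a median of +1.4 kcal/mol, with eight of ten inside +0.8 kcal/mol to +1.8 kcal/mol; this step, itself counted, lies within that span. Where a further step of this class comes in, the class's rule gives that step's barrier in the conductor-like model of toluene as the one in the gas phase plus 1.4 kcal/mol; the margin on that is 0.6 kcal/mol, the span's greatest distance from the median; such a margin leaves the continuum model's own error aside. With this step's own numbers the rule reads 14.6 kcal/mol plus 1.4 kcal/mol, or 16.0 kcal/mol; the calculation in the conductor-like model of toluene gives 16.3 kcal/mol; the two lie 0.3 kcal/mol apart, inside the margin; had nothing been added, 1.7 kcal/mol would lie between the two. With the geometries unchanged, a better level, ωB97M-V/def2-TZVP, gives this step a gas-phase barrier of 22.5 kcal/mol.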